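Begin with what the forecaster could see and what it could not. It saw the structures, the bonds that change, the level and the medium, and it saw no number of the calculation. You start from the same drawing: `C1C[C:1]([CH:9]=[CH2:8])=[CH:2]C1.O=[N+]([O-])[C:7]#[C:3]C(F)(F)F>>O=[N+]([O-])[C:7]1=[C:3](C(F)(F)F)[CH2:8][CH:9]=[C:1]2CCC[C@@H:2]21`.

The step drawn here, read from left to right, is a Diels-Alder reaction with an alkyne as the dienophile.

Partner A is `[CH2:8]=[CH:9][C:1]1=[CH:2]CCC1`, which bears C1, C2, C8 and C9, and partner B is `O=[N+]([O-])[C:7]#[C:3]C(F)(F)F`, which bears C3 and C7. Read the labels with me. In partner A a five-membered ring holds the double bond between C1 and C2, and C1 carries a vinyl arm, C9 and then the methylene end C8. In partner B a triple bond joins C3 and C7; C7 bears the nitro group and C3 the trifluoromethyl group. Which bonds must form? C8-C3 and C2-C7 form, and they close a new ring of six atoms. C9-C1 rises to a double bond, while C8-C9 and C1-C2 each drop to a single bond and C3-C7 drops from a triple to a double bond.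

What would you expect from that drawing alone? The forecaster reasoned that the two groups on the triple bond made the alkyne very electron-poor. It reasoned that donation from the diene into the alkyne should govern the step and should bring the barrier below that of an ordinary pair of hydrocarbons. The forecaster judged the step to be strongly exothermic, and it reasoned that this would push the transition state early. What about the two new bonds? The forecaster mistook C7 for the most electrophilic carbon, which in this alkyne is C3, the end farther from the nitro group, and so it expected C2-C7 to be the shorter and better developed bond. The forecaster expected C8-C3 to lag and to stay considerably longer. The forecaster argued that the loss of translational and rotational freedom should add a cost on top of a modest electronic barrier.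

Now you can set the calculation against all that. The level is ωB97M-V/def2-TZVP//B3LYP-D3(BJ)/def2-SVP in the gas phase, the energies are given in free energy (harmonic, 1 atm) and a barrier is counted from the separated molecules, unless something else is named. Start with the overall balance: the calculation assigns the step a -65.7 kcal/mol reaction energy in free energy (harmonic, 1 atm) between the separate, relaxed molecules of the two sides at ωB97M-V/def2-TZVP//B3LYP-D3(BJ)/def2-SVP in the gas phase. And how high is the climb on the way there? Level after level on the same structures (the saddle point and the minima on both sides, from B3LYP-D3(BJ)/def2-SVP), the barrier in free energy (harmonic, 1 atm) above the separated molecules in the gas phase reads 13.8 kcal/mol at B3LYP-D3(BJ)/def2-SVP, 23.1 kcal/mol at B3LYP/6-31G(d), 17.0 kcal/mol at M06-2X/6-31G(d), 22.3 kcal/mol at ωB97X-D/def2-TZVP and 21.0 kcal/mol at ωB97M-V/def2-TZVP. The blind forecast of 22.0 kcal/mol for the barrier in free energy (harmonic, 1 atm) above the separated molecules at ωB97M-V/def2-TZVP//B3LYP-D3(BJ)/def2-SVP in the gas phase proved 1.0 kcal/mol too high, which counts as a hit.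

What does each molecule pay to reach the saddle point? The electronic distortion energy of partner A at B3LYP-D3(BJ)/def2-SVP in the gas phase, 10.2 kcal/mol, and that of partner B, 11.1 kcal/mol, are about the same. Against that cost stands an electronic interaction energy of -22.4 kcal/mol between the two distorted partners at the transition state at B3LYP-D3(BJ)/def2-SVP in the gas phase. Which pair of frontier orbitals lies closest? The gap from the HOMO of partner A to the LUMO of partner B at B3LYP-D3(BJ)/def2-SVP, 2.3 eV, is smaller than the gap from the HOMO of partner B to the LUMO of partner A at B3LYP-D3(BJ)/def2-SVP, 8.2 eV.

Next, the geometry, and you should take the far end of the path as your yardstick. Where do the two new bonds end up? The optimised product has C8-C3 at 1.51 Å at the product end of the path and C2-C7 at 1.50 Å. And at the saddle point? The optimised structure there has C8-C3 at 2.21 Å at the transition state. The forecast of 2.45 Å for C8-C3 proved 0.24 Å too long. Across the forming ring you find C2-C7 at 2.64 Å. The forecast of 2.10 Å for C2-C7 proved 0.54 Å too short.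

Lengths are one measure, and bond orders are another. The bond orders are of Wiberg's kind, in the IAO basis, at B3LYP-D3(BJ)/def2-SVP. The saddle point carries C8-C3 with a bond order of 0.30 at the transition state and C2-C7 with a bond order of 0.13. How far have the two bonds come, then? C8-C3 stands at 29% of its change in bond order, and C2-C7 stands at 12% of its change in bond order. On average the two forming bonds stand at 21% of their change in bond order. So where on the path does this saddle point lie? The blind forecast that the transition state would be early holds: this is an early transition state.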